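`c1ccc([C:8]#[N+:5][CH2-:1])cc1.[CH2:3]=[CH2:2]`

The structures place a phenyl ring on C8, one end of the ylide, and two hydrogens on C1, its other end: `c1ccc([C:8]#[N+:5][CH2-:1])cc1.[CH2:3]=[CH2:2]>>c1ccc([C:8]2=[N:5][CH2:1][CH2:2][CH2:3]2)cc1`. The step drawn here, read from left to right, is a 1,3-dipolar cycloaddition of a nitrile ylide to an alkene. In `c1ccc([C:8]#[N+:5][CH2-:1])cc1` the chain runs from C8 through N5 to C1: a triple bond links C8 to N5, N5 carries the formal positive charge, and the methylene carbon C1 carries the formal negative charge. The partner `[CH2:3]=[CH2:2]` is ethene, with two hydrogens on each of C2 and C3 and no other substituent. Two bonds form: C8-C3 joins the phenyl-bearing carbon to one alkene carbon, and C1-C2 joins the methylene end to the other. C3-C2 drops to a single bond. The product `c1ccc([C:8]2=[N:5][CH2:1][CH2:2][CH2:3]2)cc1` contains a new five-membered ring of C8, N5, C1, C2 and C3. In it C8 bears the phenyl ring and a double bond to N5, N5 is neutral and bears no hydrogen, and C1, C2 and C3 are methylene carbons. Geometries from B3LYP-D3(BJ)/def2-SVP; on them electronic energies in the gas phase, barriers from the separated molecules. -5.2 kcal/mol: by so much this step's barrier moves from B3LYP/def2-SVP, 7.4 kcal/mol, to B3LYP-D3(BJ)/def2-SVP, 2.2 kcal/mol. Among the 105 steps of its class computed alike the median move is -7.1 kcal/mol; between -8.1 kcal/mol and -6.3 kcal/mol lie eight of ten: this step lies over the upper end of that span. For a next step computed alike expect the barrier at B3LYP-D3(BJ)/def2-SVP within 1.0 kcal/mol of its barrier at B3LYP/def2-SVP plus the class's median: the sum lay that near in eight of ten or more of the steps counted. This step's own barriers, 7.4 kcal/mol at B3LYP/def2-SVP and 2.2 kcal/mol at B3LYP-D3(BJ)/def2-SVP, differ by 5.2 kcal/mol; with the median added the sum reads 0.3 kcal/mol and misses by 1.9 kcal/mol: outside the allowance. This step is not among the 105 steps counted.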